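Two molecules, `C/[N:1]=[N+:6](\C)[N-:3]c1c(F)c(F)c(F)c(F)c1F` and `Cl[C:2]#[CH:7]`, stand at the start of both paths, and the paths part over a single matter: which carbon goes to which end of the nitrogen chain. The chain runs N1, N6, N3. N1 carries a methyl group and is drawn doubly bonded to N6; N6 carries a second methyl group and the formal positive charge; N3 carries the formal negative charge and the pentafluorophenyl ring. In the other molecule, C2 carries the chlorine and C7 the hydrogen, and the two are joined by a triple bond. Each end of the chain has a carbon to bind, and the three nitrogens and two carbons close a ring of five atoms.

On path 2, N1-C2 forms and N3-C7 forms: `C/[N:1]=[N+:6](\C)[N-:3]c1c(F)c(F)c(F)c(F)c1F.Cl[C:2]#[CH:7]>>C[N:1]1[N:6](C)[N:3](c2c(F)c(F)c(F)c(F)c2F)[CH:7]=[C:2]1Cl`. The chlorine-bearing carbon is bonded to N1 in the product `C[N:1]1[C:2](Cl)=[CH:7][N:3](c2c(F)c(F)c(F)c(F)c2F)[N:6]1C`. On path 1 the pairing is exchanged, and N1-C7 forms and N3-C2 forms: `C/[N:1]=[N+:6](\C)[N-:3]c1c(F)c(F)c(F)c(F)c1F.Cl[C:2]#[CH:7]>>C[N:1]1[N:6](C)[N:3](c2c(F)c(F)c(F)c(F)c2F)[C:2](Cl)=[CH:7]1`. Here the chlorine-bearing carbon is bonded to N3, the nitrogen that bears the pentafluorophenyl ring, in the product `C[N:1]1[CH:7]=[C:2](Cl)[N:3](c2c(F)c(F)c(F)c(F)c2F)[N:6]1C`. In both products N1-N6 drops to a single bond, and the carbon-carbon triple bond has become a double bond. The two products hold the same atoms in the same kind of ring, and they differ in the places of the chlorine and the hydrogen on the two ring carbons.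

Three questions are open. How far has each new bond come at each transition state? How high is each barrier, and what gap separates the two? And how do the two products stand to each other in energy? The calculation offers two saddle points and two products, and the discussion stays with these.

Take path 2 to begin with. Its transition state holds the reacting atoms in a ring of five atoms, as does that of path 1. Of the two new bonds at this saddle point, which is the longer? N3-C7 at the transition state of path 2, 2.27 Å, is longer than N1-C2, 2.07 Å. A second measure of each new bond is its progress in bond order, and bond orders are Wiberg bond orders in the IAO basis, at B3LYP-D3(BJ)/def2-SVP. N1-C2 has made 35% of its change in bond order at the transition state of path 2, and N3-C7 has made 28% of its change in bond order.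

Path 1 meets the same questions with the pairing exchanged: C7 meets N1, and C2 meets N3. Which of these two new bonds is the longer? N3-C2 at the transition state of path 1, 2.48 Å, is longer than N1-C7, 1.98 Å. In terms of bond order, N1-C7 has made 39% of its change in bond order at the transition state of path 1, and N3-C2 has made 21% of its change in bond order.

The heights of the two saddle points can now be set side by side. Barriers are counted from the separated molecules; unless something else is named they are given in electronic energy, in the gas phase, at ωB97M-V/def2-TZVP//B3LYP-D3(BJ)/def2-SVP. Across the fork, going from path 1 to path 2 lowers the barrier in electronic energy above the separated molecules at ωB97M-V/def2-TZVP//B3LYP-D3(BJ)/def2-SVP in the gas phase by 3.3 kcal/mol, from 19.3 kcal/mol to 16.0 kcal/mol. For the fork as a whole, path 2 is favoured over path 1, of the paths computed.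

Where on its path does each saddle point stand? The transition state is early in both paths.

The products remain, the two isomers drawn above, and the open question is how their energies compare. The reaction energy in electronic energy between the separate, relaxed molecules of the two sides at ωB97M-V/def2-TZVP//B3LYP-D3(BJ)/def2-SVP in the gas phase on path 1, -58.0 kcal/mol, and that on path 2, -58.2 kcal/mol, are about the same.

The geometry optimisations supply a second pair of barriers of their own: the barrier in electronic energy above the separated molecules at B3LYP-D3(BJ)/def2-SVP in the gas phase on path 1, 12.5 kcal/mol, is higher than that on path 2, 9.4 kcal/mol.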